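Question: how high is the barrier for the ring closure `C[C:8](C)=[C:9](O)/[CH:6]=[CH:1]/N>>C[C:8]1(C)[C:9](O)=[CH:6][CH:1]1N`, and what does each level of theory give for it on the same set of geometries?

The bonds change among four carbon atoms, C8, C9, C6 and C1, and at the saddle point these reacting atoms form a ring of four atoms. The reactant `C[C:8](C)=[C:9](O)/[CH:6]=[CH:1]/N` is an open chain. C8 bears two methyl groups and is drawn with a double bond to C9. C9 bears the hydroxyl group and is joined by a single bond to C6. C6 is drawn with a double bond to C1, and C1 bears the amino group. In the product `C[C:8]1(C)[C:9](O)=[CH:6][CH:1]1N` the two ends of this chain are joined. C8-C1 forms as the one new bond. C9-C8 drops to a single bond. C9-C6 rises to a double bond. C6-C1 drops to a single bond. No bond breaks in this step, and the methyl, hydroxyl and amino groups stay on the carbon atoms that held them in the chain.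

The saddle point and the minima on both sides of it were optimised at B3LYP-D3(BJ)/def2-SVP in the gas phase. Every other level named below is a single point on those structures.

Two things are open. How high does the saddle point lie above the open chain? Where does the closed product lie relative to that chain?

A word on the convention comes before any energy: barriers are counted from the minimum at the reactant end of the path; unless something else is named they are given in electronic energy, in the gas phase, at B3LYP-D3(BJ)/def2-SVP.

For the climb to the saddle point, the barrier in electronic energy above the minimum at the reactant end of the path in the gas phase, always with the saddle point and the minima on both sides as optimised at B3LYP-D3(BJ)/def2-SVP, comes to 33.7 kcal/mol at B3LYP-D3(BJ)/def2-SVP, 36.2 kcal/mol at M06-2X/def2-TZVP and 34.9 kcal/mol at ωB97M-V/def2-TZVP.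

Next come the shifts against the level of the geometry, one level at a time. Set against B3LYP-D3(BJ)/def2-SVP, M06-2X/def2-TZVP//B3LYP-D3(BJ)/def2-SVP raises the barrier, counted from the minimum at the reactant end of the path, by 2.4 kcal/mol, both in electronic energy in the gas phase. Set against B3LYP-D3(BJ)/def2-SVP, ωB97M-V/def2-TZVP//B3LYP-D3(BJ)/def2-SVP raises the barrier, counted from the minimum at the reactant end of the path, by 1.2 kcal/mol, both in electronic energy in the gas phase.

The second question concerns the two ends of the path. The calculation finds a reaction energy of 11.3 kcal/mol in electronic energy between the minima at the two ends of the path at B3LYP-D3(BJ)/def2-SVP in the gas phase. The single points on the two minima yield a reaction energy of 9.4 kcal/mol in electronic energy between the minima at the two ends of the path at M06-2X/def2-TZVP//B3LYP-D3(BJ)/def2-SVP in the gas phase. The remaining level has a reaction energy of 7.3 kcal/mol in electronic energy between the minima at the two ends of the path at ωB97M-V/def2-TZVP//B3LYP-D3(BJ)/def2-SVP in the gas phase.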